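`c1ccc([CH:2]=[N+:1]=[N-:7])cc1.C1CC1[C:4]#[CH:6]>>c1ccc([C@H:2]2[N:1]=[N:7][CH:6]=[C:4]2C2CC2)cc1`

`CN(C)C(=O)[CH:2]=[N+:1]=[N-:7].C1CC1[C:4]#[CH:6]>>CN(C)C(=O)[C@H:2]1[N:1]=[N:7][CH:6]=[C:4]1C1CC1`

The pair shown is made of two reactions of a single class: from left to right as drawn, a 1,3-dipolar cycloaddition of a diazo compound to an alkyne each time.

One change separates the two structures: the group on C2 is a phenyl ring in the phenyl member and a dimethylcarbamoyl group in the dimethylcarbamoyl member. Left-hand side, each time: a diazo compound, with C2 carrying that group and one hydrogen and joined to N1, and N1 joined to the end nitrogen N7; beside it the alkyne, C4 triple-bonded to C6, with a cyclopropyl group on C4 and a hydrogen on C6. Right-hand side, each time: one molecule, a five-membered ring running C2, N1, N7, C6, C4 and back to C2. The bond changes are the same in both members. New on the right are C2-C4 and N7-C6, so two bonds form. C2-N1 drops to a single bond. C4-C6 drops to a double bond. N1 and N7 carry formal charges on the left and none on the right. Where the changed group sits: on the left, directly on C2, the diazo carbon, an atom whose bonds change. On the right it stays on C2, now a ring carbon that holds the new bond C2-C4.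

The same structures, those optimised at B3LYP-D3(BJ)/def2-SVP, are used at both levels; the reaction energies compared are electronic ones, for the gas phase; lower means more negative or less positive, and a lower member is named only where the two differ by more than 1.0 kcal/mol; right-hand side less left-hand side, taken between the separate, relaxed molecules of the two sides: that is either member's reaction energy.

The phenyl member's reaction energy at M06-2X/def2-TZVP amounts to -46.9 kcal/mol, the dimethylcarbamoyl member's to -45.3 kcal/mol: the phenyl member is lower in reaction energy by 1.6 kcal/mol.

The reaction energies at ωB97M-V/def2-TZVP are -52.9 kcal/mol (the phenyl member) and -50.5 kcal/mol (the dimethylcarbamoyl member); the phenyl member's reaction energy is the lower of the two, by 2.4 kcal/mol.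

The dimethylcarbamoyl member's reaction energy less the phenyl member's equals the energy of an exchange on paper, in which the dimethylcarbamoyl member's reaction runs forwards and the phenyl member's backwards.

On going from M06-2X/def2-TZVP to ωB97M-V/def2-TZVP the reaction energy of the phenyl member shifts by -6.0 kcal/mol, the one of the dimethylcarbamoyl member by -5.2 kcal/mol; the difference was +1.6 kcal/mol and becomes +2.4 kcal/mol: a change of 0.8 kcal/mol.

For 329 pairs from 315 reactions of the class, 0.4 kcal/mol is the median size of a difference's change, 5.1 kcal/mol that of a reaction energy's shift; in eight pairs out of ten the change is 0.7 kcal/mol or less; a lower member can be named at M06-2X/def2-TZVP in 261 pairs: at ωB97M-V/def2-TZVP the same member is lower in 254, the other in none, and the call is too close in 7; that count includes this pair.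

If the pair is a new one of this class, carry the difference at M06-2X/def2-TZVP over unchanged; eight times out of ten the difference at ωB97M-V/def2-TZVP lies within 0.7 kcal/mol of that; of the 261 ranked pairs the ranking survives in 254; single reaction energies are shifted at least twice as much, 5.1 kcal/mol against 0.4 kcal/mol in the median; the accuracy of either level is not what these counts test.

The rule, applied to this pair, misses by 0.8 kcal/mol, outside the 0.7 kcal/mol allowed; the phenyl member stays the lower member, at M06-2X/def2-TZVP and at ωB97M-V/def2-TZVP.

How often such an estimate holds was counted on some computed cases of the class; for further cases it may hold less often.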